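`C[N+:5]([BH-:3](c1ccco1)c1ccco1)=[CH2:4]`

A: When H3 leaves B3 for C4, how high is the barrier, and which other quantity changes from member to member as the group on B3 changes?

B: Start from a drawing.

A: Take the 2-furyl member, `C[N+:5]([BH-:3](c1ccco1)c1ccco1)=[CH2:4]>>C[N:5]([B:3](c1ccco1)c1ccco1)[CH3:4]`. In this one step B3-H3 breaks, H3-C4 forms and C4-N5 drops to a single bond. B3 and C4 are both bonded to N5, so H3 crosses between two neighbours of N5.

B: And what varies along the series?

A: The two like groups on B3, the atom that gives up H3. Besides the 2-furyl reactant there are the cyclopropyl reactant `C=[N+](C)[BH-](C1CC1)C1CC1`, the 3-furyl reactant `C=[N+](C)[BH-](c1ccoc1)c1ccoc1` and the isopropyl reactant `C=[N+](C)[BH-](C(C)C)C(C)C`.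

B: How do they sort, going by the drawings alone?

A: Into two pairs. Each furyl group holds a five-membered ring with one oxygen. The carbon bonded to B3 stands next to that oxygen in the 2-furyl member and one atom away from it in the 3-furyl member. In the other pair, the carbon bonded to B3 carries one hydrogen and two further carbons. The cyclopropyl group closes those carbons into a three-membered ring, and the isopropyl group leaves them as an open chain.

B: Then the barriers. How high are they?

A: Unless something else is named, an energy here is an electronic energy at ωB97M-V/def2-TZVP on geometries from B3LYP-D3(BJ)/def2-SVP in the gas phase, and a barrier is counted from the reactant at its lowest located minimum. In rising order of the barrier in electronic energy above the reactant at its lowest located minimum at ωB97M-V/def2-TZVP//B3LYP-D3(BJ)/def2-SVP in the gas phase: the isopropyl member, 28.2 kcal/mol, and the cyclopropyl member, 28.4 kcal/mol, about the same; the 3-furyl member, 30.8 kcal/mol; the 2-furyl member, 32.5 kcal/mol.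

B: And the spread?

A: The four members cover a range of 4.3 kcal/mol between the lowest and the highest value of the barrier in electronic energy above the reactant at its lowest located minimum at ωB97M-V/def2-TZVP//B3LYP-D3(BJ)/def2-SVP in the gas phase in the series.

B: Does the reaction energy change from member to member as well?

A: The calculation finds a reaction energy of -29.3 kcal/mol in electronic energy between the reactant and the product, each at its lowest located minimum at ωB97M-V/def2-TZVP//B3LYP-D3(BJ)/def2-SVP in the gas phase for the 2-furyl member. Next comes a reaction energy of -30.3 kcal/mol in electronic energy between the reactant and the product, each at its lowest located minimum at ωB97M-V/def2-TZVP//B3LYP-D3(BJ)/def2-SVP in the gas phase for the cyclopropyl member.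

B: And the remaining pair?

A: Here stands a reaction energy of -30.9 kcal/mol in electronic energy between the reactant and the product, each at its lowest located minimum at ωB97M-V/def2-TZVP//B3LYP-D3(BJ)/def2-SVP in the gas phase for the 3-furyl member. The series closes its list with a reaction energy of -29.8 kcal/mol in electronic energy between the reactant and the product, each at its lowest located minimum at ωB97M-V/def2-TZVP//B3LYP-D3(BJ)/def2-SVP in the gas phase for the isopropyl member.

B: Now the saddle point itself.

A: By bond order is meant the Wiberg bond order in the IAO basis, at B3LYP-D3(BJ)/def2-SVP. The transition state is early in all four members.

B: How far have the two bonds come in each member?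

A: On average the two forming and breaking bonds stand at 16% of their change in bond order at the transition state of the 2-furyl member, and on average the two forming and breaking bonds stand at 15% of their change in bond order at the transition state of the cyclopropyl member. Beside these, on average the two forming and breaking bonds stand at 17% of their change in bond order at the transition state of the 3-furyl member, and on average the two forming and breaking bonds stand at 18% of their change in bond order at the transition state of the isopropyl member.

B: What about the distances around H3?

A: The optimised structures have H3-C4 at 1.89 Å and B3-H3 at 1.27 Å at the transition state of the 2-furyl member, and H3-C4 at 1.91 Å and B3-H3 at 1.27 Å at the transition state of the cyclopropyl member. The furyl isomer and the open chain have H3-C4 at 1.88 Å and B3-H3 at 1.27 Å at the transition state of the 3-furyl member, and H3-C4 at 1.88 Å and B3-H3 at 1.27 Å at the transition state of the isopropyl member.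

B: One last quantity: how evenly do the two bonds change?

A: Those saddle points carry a synchronicity of 0.77 at the transition state of the 2-furyl member and a synchronicity of 0.74 at the transition state of the cyclopropyl member. The other two carry a synchronicity of 0.75 at the transition state of the 3-furyl member and a synchronicity of 0.78 at the transition state of the isopropyl member.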